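Look at the groups on the reacting atoms of `c1(-c2ncc(cc2)[CH:10]=[O:4])cc2cc[nH]c2cc1.C1C[N:3]([C@H]([C:6]([OH:8])=O)C1)/[CH:7]=[CH:9]/C>>C[C@H:9]([C@H:10]([OH:4])c1cnc(cc1)-c1cc2c(cc1)[nH]cc2)/[CH:7]=[N+:3]1\[C@@H](CCC1)[C:6]([O-:8])=O`. C10 is the aldehyde carbon: it is double-bonded to O4 and joined to a ring that holds a nitrogen atom. C9 carries a methyl group and is double-bonded to C7. C7 bears N3, the nitrogen of the proline ring. Next to N3 on that ring stands the carbon that carries the acid group, with C6 as the acid carbon. O8 belongs to that group and carries H8.

Which bonds differ between the two sides? C10-C9 and O4-H8 are new bonds, and H8-O8 is lost. C7-C9 becomes a single bond, N3-C7 rises to a double bond, and O4-C10 turns into a single bond. In the product N3 has a positive formal charge and O8 a negative one.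

The step is an addition of a proline enamine to an aldehyde.

How high is the saddle point of this step, and is that height one number or several? One convention comes in here: counting starts at the separate molecules, in gas-phase electronic energy, unless noted. The origin of the coordinates and energies is a neural network potential named OrbMol v2.

For this saddle point the calculation shows a 10.0 kcal/mol barrier above the isolated molecules, in electronic energy. The path began from a single starting conformer.

What becomes of that number in another kind of energy? In the treatment of low modes after Grimme, each vibration's entropy lies between that of a harmonic oscillator and that of a free rotor, the softer the vibration the closer to the rotor, while zero-point energy and enthalpy stay harmonic. The barrier measured from the separate molecules rises by 15.0 kcal/mol when free energy (298 K and 1 atm, low modes after Grimme) takes the place of electronic energy. The count in free energy comes out as a 25.0 kcal/mol barrier above the separated molecules, in free energy.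

What does the barrier become when the two partners are counted as one bound pair? From the complex of the two partners the electronic barrier is 10.4 kcal/mol higher than from the isolated molecules. That count gives a 20.4 kcal/mol barrier above the complex of the two partners, in electronic energy. Its counterpart is a 21.0 kcal/mol barrier above the complex of both partners, in free energy.

The step has a reaction energy that comes to 3.6 kcal/mol from start to end of the path (from the complex, not from the separated molecules), in electronic energy. The potential approximates ωB97M-V in def2-TZVPD. The energy of the saddle point was lowered by three tenths of a kcal/mol, a correction fitted to DFT on similar steps. Electronic energies contain no zero-point energy, while a hydrogen moves in this step.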